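Study notes, drawing first. On the nitrone `C/[N+:7]([O-:6])=[CH:1]/c1cccc(C#N)c1`, C1 carries a hydrogen and a phenyl ring with a cyano group meta to C1, and N7 carries a methyl group. The methyl group and that ring stand trans across C1-N7 as drawn. The partner is acetylene, `[CH:2]#[CH:4]`, with a hydrogen on each of C2 and C4. The product side is one molecule, `C[N:7]1[O:6][CH:4]=[CH:2][C@@H:1]1c1cccc(C#N)c1`. As drawn, from left to right, this step is a 1,3-dipolar cycloaddition of a nitrone to an alkyne.

In the nitrone, N7 has the formal positive charge, O6 has the formal negative charge, and C1-N7 is drawn double. In acetylene, C2-C4 is drawn triple. Two bonds form: C1-C2 joins the nitrone carbon to one acetylene carbon, and O6-C4 joins the nitrone oxygen to the other. No atom pair loses its bond altogether in the drawing. C1-N7 drops to a single bond, and C2-C4 drops to a double bond. The new ring has five atoms, reading from N7: O6, C4, C2, C1. Both formal charges are gone on the product side. C1 is a stereocentre there, drawn as a single configuration.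

The two reaction energies told here are taken between the separate, relaxed molecules of the two sides, as the product side's energy less the reactant side's; everything here is at B3LYP-D3(BJ)/def2-SVP in the gas phase, the geometries and harmonic frequencies too; throughout this class two molecules become one; 298.15 K, every species an ideal gas at 1 atm. For this step the calculation gives a reaction energy of -45.2 kcal/mol in electronic energy and of -31.0 kcal/mol in free energy: its correction is +14.2 kcal/mol. The entropy term alone comes to +11.4 kcal/mol: the product is one molecule where two moved and turned freely, and that motion is now vibration; the remaining +2.8 kcal/mol of the correction comes from zero-point energy and thermal enthalpy. Across all classes, over 22,021 computed steps in which two molecules become one (none larger than 28 non-hydrogen atoms), the middle one of the corrections is +18.1 kcal/mol; four in five stay between +16.1 kcal/mol and +19.7 kcal/mol; for a similar step of a class not counted here: add 18.1 kcal/mol to its electronic reaction energy; margin 2.0 kcal/mol. That margin comes from the classes counted, most of them cycloadditions, and does not hold for every class: many steps that join two molecules add only about 15 kcal/mol. Set apart as this class, 422 counted steps show a median correction of +16.9 kcal/mol, with +15.4 kcal/mol to +18.3 kcal/mol for four in five; this step lies under that range. To estimate the reaction energy in free energy of a further step of this class, add 16.9 kcal/mol to its electronic reaction energy and allow 1.5 kcal/mol (how far that range reaches from its median); the two margins come from how far the corrections scatter; the error of the level itself is in neither. On this step, by the count of molecules alone, -45.2 kcal/mol plus 18.1 kcal/mol gives -27.1 kcal/mol, 3.9 kcal/mol from the computed -31.0 kcal/mol: outside the count's margin of 2.0 kcal/mol. The class's rule, worked likewise: -45.2 kcal/mol plus 16.9 kcal/mol gives -28.3 kcal/mol, 2.7 kcal/mol from the computed -31.0 kcal/mol, outside the class's margin of 1.5 kcal/mol; on this step the class's rule is the closer of the two.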